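How far along its path does the saddle point of this step lie, and where does the step stand among the others of its class?

At the reactant end of the path, before any bond has started to change, the molecule is `C1COC([C@H:4]2[O:9][O:6][O:8][CH2:2]2)O1`. The whole step, as drawn, is `C1COC([C@H:4]2[O:9][O:6][O:8][CH2:2]2)O1>>[O+:8]([O-:6])=[CH2:2].C1COC([CH:4]=[O:9])O1`. As drawn, from left to right, this step is a cycloreversion of a primary ozonide to a carbonyl oxide and a carbonyl compound.

The reactant holds two five-membered rings, joined by a single bond. One of them has three oxygens in a chain and two carbons; the other has two oxygens and three carbons. In the ring with the oxygen chain, O6 is the central oxygen, bonded to O9 and to O8. O9 is bonded to C4, and O8 is bonded to C2. C2 is a methylene end: it carries two hydrogens, and its other neighbours are O8 and C4. C4 carries one hydrogen, and its other neighbours are O9, C2 and the carbon of the second ring. That neighbouring carbon stands between the two oxygens of its own ring and carries one hydrogen. So C4 bears the ring substituent, and C2 bears none.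

Two bonds break, C2-C4 and O6-O9. C2-C4 joins the methylene end to the carbon that bears the ring substituent. O6-O9 joins the central oxygen of the chain to the oxygen on C4. C2-O8 rises to a double bond. O9-C4 rises to a double bond.

The carbonyl oxide that results is `[O+:8]([O-:6])=[CH2:2]`: C2 keeps its two hydrogens, O8 carries the positive formal charge and O6 the negative one. The carbonyl compound that results is `C1COC([CH:4]=[O:9])O1`, an aldehyde. Its carbon C4 keeps its hydrogen and stays attached to the second ring, which comes through the step intact. Of the atoms in the ring with the oxygen chain, C2, O8 and O6 leave as the carbonyl oxide, while C4 and O9 stay with the second ring. The question now concerns the two breaking bonds, and how far each has come at the saddle point.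

A bond's progress is the share made of its change in Wiberg bond order from end to end of the path; the energies, electronic, in the gas phase, at B3LYP-D3(BJ)/def2-SVP, count from the minimum at the reactant end of the path. The barrier comes to 17.0 kcal/mol, the reaction energy to -2.4 kcal/mol. At the saddle point C2-C4 measures 1.93 Å (bond order 0.48) and O6-O9 measures 2.14 Å (bond order 0.32). 58%: so far, on the mean, the two breaking bonds have come at the saddle point; over 32 steps of the class, computed alike, the median is 54%, and the middle eight tenths run from 53% to 58%: this step lies at the upper edge of that span. Halved at the median of their reaction energies, -10.1 kcal/mol, these steps show a median of 54% at the saddle points of the more downhill half and of 56% in the other half: in this class the bonds have come less far at the saddle points of the more downhill steps; this step is of the less downhill half. Its class beside two others computed alike, in the order of their median reaction energies; each gives that median and the median of how far the bonds have come at the saddle points: a 1,3-dipolar cycloaddition of a nitrile imine to an alkene, 273 steps: -56.0 kcal/mol, 23%; this step's class, 32 steps: -10.1 kcal/mol, 54%; a 1,5-shift of an acyl group between the two oxygens of an enol ester of a 1,3-dicarbonyl compound, 73 steps: +0.3 kcal/mol, 50%. Over the steps of this step's class the bond in C2-C4's place is the further along at the saddle point in 0 of every 100, the one in O6-O9's place in 91; in 9 the two are level or no call can be made; in this step O6-O9 is the further along. For steps of this kind the more reliable ωB97M-V/def2-TZVP puts the reaction energy about 6 kcal/mol higher than B3LYP-D3(BJ)/def2-SVP does, which would make it about +4 kcal/mol for this step. Whether the step is uphill or downhill therefore depends on the level. At ωB97M-V/def2-TZVP the median reaction energy for this step's class would be about -4 kcal/mol in place of -10.1 kcal/mol.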